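`C[Si](C)(C)[C:1](=[O:7])[CH:8]=[C:4]=[O:9].C[CH:6]=[O:3]>>C[Si](C)(C)[C:1]1=[CH:8][C:4](=[O:9])[O:3][C@H:6](C)[O:7]1`

`Fc1cc(F)cc([C:1]([CH:8]=[C:4]=[O:9])=[O:7])c1.C[CH:6]=[O:3]>>C[C@H:6]1[O:7][C:1](c2cc(F)cc(F)c2)=[CH:8][C:4](=[O:9])[O:3]1`

The pair shown is made of two reactions of a single class: from left to right as drawn, a [4+2] cycloaddition of an alpha-oxoketene with a carbonyl compound to a 1,3-dioxin-4-one each time.

Both the trimethylsilyl member and the 3,5-difluorophenyl member have acetaldehyde on the left-hand side, with C6 double-bonded to O3 and carrying a methyl group. Beside it stands an alpha-oxoketene, a chain in which C1 is double-bonded to O7 and singly bonded to C8, C8 is double-bonded to C4, and C4 is double-bonded to O9. The right-hand side of each reaction is a single molecule built on a six-membered ring of four carbon atoms and two oxygen atoms. Going round that ring, the atoms are C1, C8, C4, O3, C6 and O7, and O9 stands outside it on C4. Two bonds form in both reactions: O7-C6 and C4-O3. C1-C8 rises to a double bond, O7-C1 drops to a single bond, C8-C4 drops to a single bond, and C6-O3 drops to a single bond. No bond between labelled atoms is gone from the right-hand side.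

The one group that differs is the substituent on C1. In the trimethylsilyl member, a silicon atom bearing three methyl groups is bonded to C1; in the 3,5-difluorophenyl member, a benzene ring with fluorine atoms at both positions meta to C1 is bonded there. On the left-hand side, the group sits on C1, an atom whose bonds to O7 and C8 change. On the right-hand side, it sits on that same atom, now a member of the ring.

Reactants and products keep the structures optimised at B3LYP-D3(BJ)/def2-SVP, at whichever level their energy is computed; neither the kind of energy nor the medium changes: each number is an electronic reaction energy in the gas phase; reaction energies are ranked with their signs, the more negative being the lower, and not ranked at 1.0 kcal/mol or less apart; for both members the reaction energy is taken between the separate, relaxed molecules of the two sides, right-hand side less left-hand side.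

The reaction energies at B3LYP-D3(BJ)/def2-SVP are -37.6 kcal/mol (the trimethylsilyl member) and -34.3 kcal/mol (the 3,5-difluorophenyl member): the trimethylsilyl member is lower in reaction energy by 3.3 kcal/mol.

Taken at ωB97M-V/def2-TZVP, the reaction energy is -37.1 kcal/mol in the trimethylsilyl member's case and -32.8 kcal/mol in the 3,5-difluorophenyl member's: a difference of 4.3 kcal/mol, and the trimethylsilyl member lies lower.

The 3,5-difluorophenyl member's reaction energy less the trimethylsilyl member's equals the energy of an exchange on paper, in which the 3,5-difluorophenyl member's reaction runs forwards and the trimethylsilyl member's backwards.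

The trimethylsilyl member's reaction energy shifts by +0.5 kcal/mol between B3LYP-D3(BJ)/def2-SVP and ωB97M-V/def2-TZVP; the 3,5-difluorophenyl member's shifts by +1.5 kcal/mol; that takes the difference from +3.3 kcal/mol to +4.3 kcal/mol: a change of 1.0 kcal/mol.

The count for this class covers 824 pairs built from 468 reactions: a pair's difference changes by a median of 0.6 kcal/mol, against 1.3 kcal/mol for a reaction energy alone, both as sizes; in eight pairs out of ten the change is 1.4 kcal/mol or less; 551 pairs can be ranked at B3LYP-D3(BJ)/def2-SVP, and at ωB97M-V/def2-TZVP the ranking is unchanged in 472, reversed in 1 and lost, as too close, in 78; this pair was itself counted.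

For one more pair from the class, take the difference as it stands at B3LYP-D3(BJ)/def2-SVP and use that value at ωB97M-V/def2-TZVP: eight pairs out of ten stay within 1.4 kcal/mol; the ranking is kept in 472 of 551 ranked pairs; for a single reaction energy the median shift is 1.3 kcal/mol, two times the difference's 0.6 kcal/mol or more; the counts compare one setting with the other and give no verdict on either level.

Held against that rule, this pair's difference changes by 1.0 kcal/mol, within the rule's 1.4 kcal/mol; the ranking is the same both times: the trimethylsilyl member lies lower at B3LYP-D3(BJ)/def2-SVP and at ωB97M-V/def2-TZVP.

How often such an estimate holds was counted on some computed cases of the class; for further cases it may hold less often.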